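Read the reactant `C=[C:5](/[CH:3]=[CH:7]\O)[C:2](C)(O)[OH:6]` as drawn. C2 carries a methyl group and two hydroxyl groups, one of them O6 with its hydrogen H6. C2 is bonded to C5, which also bears a terminal methylene group. C5 is joined to C3, and C3 is double-bonded to C7, the carbon that holds the enol hydroxyl group. The products are `C[C:2](O)=[O:6]` and `C=[C:5]=[CH:3][CH2:7]O`. Comparing the two sides, C7-H6 forms, while O6-H6 breaks and C2-C5 breaks. C2-O6 rises to a double bond, C5-C3 rises to a double bond, and C7-C3 drops to a single bond. The reacting atoms H6, O6, C2, C5, C3 and C7 make up a ring of six atoms at the transition state.

The forecaster reasoned that the second hydroxyl group on C2 would steady the carbon turning into a carbonyl. It thought that C7 would be a poor place to put a proton, because it is the oxygen-bearing carbon of an enol. The forecaster argued that building a cumulated diene out of a conjugated one should cost energy, and that the barrier should therefore be greater than for an ordinary fragmentation of this type. The forecaster expected the hydrogen to sit roughly between its two partners. It reasoned that the proton would go to C7 only once charge had built up through the cleavage at C2, so that C2-C5 should be further along than C7-H6 at the saddle point.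

The RGD1 data set gives the saddle point and the energies: electronic energies at B3LYP-D3/TZVP in the gas phase, each side as the set optimised it, each molecule on its own. Ours, on the set's geometries, are the bond orders (Wiberg, IAO basis) and the IAO charges, at B3LYP-D3(BJ)/def2-SVP. The set assigned the saddle point to this reaction with a trained classifier, and it reports no path followed from it at a DFT level.

How long are the three forming and breaking bonds in the ring? The optimised saddle point has lengths of 1.35 Å for C7-H6 and 1.29 Å for O6-H6 and 2.14 Å for C2-C5 at the transition state. For the new bond to carbon, the forecast of 1.45 Å for C7-H6 came out 0.10 Å too long, which counts as a hit. The forecast of 2.10 Å for C2-C5 came out 0.04 Å too short, which counts as a hit.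

How far has each bond changed? In terms of bond order, C7-H6 has made 46% of its change in bond order, O6-H6 has made 53% of its change in bond order, and C2-C5 has made 59% of its change in bond order. Concerning the two bonds set against each other, the blind forecast that C2-C5 would be further along than C7-H6 at the transition state has the numbers leaning its way: they put C2-C5 ahead, though not by enough on every measure for a firm call. Across the three, the three forming and breaking bonds have made 52% of their change in bond order on average at the transition state, and the saddle point is central.

Now the energies. The calculation finds a 52.4 kcal/mol barrier above the reactant. On that height, the blind forecast of 50.0 kcal/mol for the barrier came out 2.4 kcal/mol too low. Setting the two sides against each other comes out as a reaction energy of 15.9 kcal/mol. For the back reaction there is a 36.5 kcal/mol reverse barrier above the separate products.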